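In `CC[C:1]#[N+:5][CH2-:4].CO[C:6]#[C:8]C>>CC[C:1]1=[N:5][CH2:4][C:8](C)=[C:6]1OC`, an ethyl group sits on C1, and C1 is joined by a triple bond to the positively charged N5. The other neighbour of N5 is the methylene carbon C4, which bears the formal negative charge. In the second reactant, `C[C:8]#[C:6]OC`, a methoxy group sits on C6 and a methyl group on C8, and these two carbons share a triple bond. Two bonds form, C1-C6 and C4-C8, and both C1-N5 and C6-C8 are drawn triple on the left and double on the right. The product carries a five-membered ring that holds one nitrogen and four carbons.

The step drawn here, read from left to right, is a 1,3-dipolar cycloaddition of a nitrile ylide to an alkyne.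

How high is the barrier to these two new bonds? How far does that number differ from level to level, on one set of structures? And what reaction energy belongs to the ring at each level? The saddle point and the minima on both sides were optimised at B3LYP-D3(BJ)/def2-SVP, and each other level named below is a single point on those geometries. The level is B3LYP-D3(BJ)/def2-SVP in the gas phase, the energies are given in electronic energy and a barrier is counted from the separated molecules, unless something else is named.

The calculation assigns the step a 6.5 kcal/mol barrier at B3LYP-D3(BJ)/def2-SVP in the gas phase, in electronic energy, above the separated molecules. Changing only the basis set gives an 8.4 kcal/mol barrier at B3LYP-D3(BJ)/def2-TZVP//B3LYP-D3(BJ)/def2-SVP in the gas phase, in electronic energy, above the separated molecules. Turning to a second functional on the original basis set, the calculation returns a 5.7 kcal/mol barrier at PBE0-D3(BJ)/def2-SVP//B3LYP-D3(BJ)/def2-SVP in the gas phase, in electronic energy, above the separated molecules. A third functional, paired with the second basis set, brings a 10.8 kcal/mol barrier at ωB97X-D/def2-TZVP//B3LYP-D3(BJ)/def2-SVP in the gas phase, in electronic energy, above the separated molecules.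

Now the reaction energies. For the ring product `CCC1=NCC(C)=C1OC`, the geometry's own level yields a -99.1 kcal/mol reaction energy at B3LYP-D3(BJ)/def2-SVP in the gas phase, in electronic energy, between the separate, relaxed molecules of the two sides. With the second basis set comes a -93.4 kcal/mol reaction energy at B3LYP-D3(BJ)/def2-TZVP//B3LYP-D3(BJ)/def2-SVP in the gas phase, in electronic energy, between the separate, relaxed molecules of the two sides. The second functional brings a -109.3 kcal/mol reaction energy at PBE0-D3(BJ)/def2-SVP//B3LYP-D3(BJ)/def2-SVP in the gas phase, in electronic energy, between the separate, relaxed molecules of the two sides. The third functional closes the series with a -101.8 kcal/mol reaction energy at ωB97X-D/def2-TZVP//B3LYP-D3(BJ)/def2-SVP in the gas phase, in electronic energy, between the separate, relaxed molecules of the two sides.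

What separates each barrier from the one at the geometry's own level? For the change of basis set, going from B3LYP-D3(BJ)/def2-SVP to B3LYP-D3(BJ)/def2-TZVP//B3LYP-D3(BJ)/def2-SVP, in electronic energy in the gas phase, raises the barrier, counted from the separated molecules, by 1.9 kcal/mol. For the change of functional on the original basis set, going from B3LYP-D3(BJ)/def2-SVP to PBE0-D3(BJ)/def2-SVP//B3LYP-D3(BJ)/def2-SVP, in electronic energy in the gas phase, moves the barrier, counted from the separated molecules, by 0.8 kcal/mol: the two values count as about the same. For the last pair, which differs in functional and in basis set, going from B3LYP-D3(BJ)/def2-SVP to ωB97X-D/def2-TZVP//B3LYP-D3(BJ)/def2-SVP, in electronic energy in the gas phase, raises the barrier, counted from the separated molecules, by 4.3 kcal/mol.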